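The ring of five reacting atoms at the saddle point belongs to the step `CC(C)/[CH:7]=[S+:2]/[O-:9].C[C:1](C(F)(F)F)=[CH2:6]>>CC(C)[C@@H:7]1[S:2][O:9][CH2:6][C@@:1]1(C)C(F)(F)F`. The transition state is endo, and C7, S2, O9, C6 and C1 make up that ring. Endo and exo go by the alkene's methyl group here, and not by its trifluoromethyl group.

As drawn, from left to right, this step is a 1,3-dipolar cycloaddition of a sulfine (a thiocarbonyl oxide) to an alkene.

Start with the structures. In `CC(C)/[CH:7]=[S+:2]/[O-:9]`, C7 carries the isopropyl group and a hydrogen and is double-bonded to S2, which bears the positive formal charge, while O9 on S2 bears the negative one. In `[CH2:6]=[C:1](C)C(F)(F)F`, C1 carries a methyl group and the trifluoromethyl group, and C6 is the methylene end of the double bond. Two bonds form, C7-C1 and O9-C6. C7-S2 drops to a single bond, and C1-C6 drops to a single bond. In `CC(C)[C@@H:7]1[S:2][O:9][CH2:6][C@@:1]1(C)C(F)(F)F` the formal charges are gone, and S2 is joined to both C7 and O9.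

The saddle point and the minima on both sides were optimised at B3LYP-D3(BJ)/def2-SVP, and every other level discussed here is a single point on those geometries. How high is the barrier at each level? What does the reaction energy come to? And how far does each barrier lie from the one at the level of the geometries?

Unless something else is named, an energy here is an electronic energy at B3LYP-D3(BJ)/def2-SVP in the gas phase, and a barrier is counted from the separated molecules. For this step the calculation arrives at an 8.5 kcal/mol barrier in electronic energy above the separated molecules at B3LYP-D3(BJ)/def2-SVP in the gas phase. The single points begin with a 20.0 kcal/mol barrier in electronic energy above the separated molecules at B3LYP/6-31G(d)//B3LYP-D3(BJ)/def2-SVP in the gas phase. Next comes a 20.8 kcal/mol barrier in electronic energy above the separated molecules at ωB97M-V/def2-TZVP//B3LYP-D3(BJ)/def2-SVP in the gas phase. The remaining single point yields a 24.0 kcal/mol barrier in electronic energy above the separated molecules at ωB97X-D/def2-TZVP//B3LYP-D3(BJ)/def2-SVP in the gas phase.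

Now the reaction energies, level by level in the same sequence. The level of the geometries yields a reaction energy in electronic energy between the separate, relaxed molecules of the two sides at B3LYP-D3(BJ)/def2-SVP in the gas phase that comes to -41.8 kcal/mol. The single points open with a reaction energy in electronic energy between the separate, relaxed molecules of the two sides at B3LYP/6-31G(d)//B3LYP-D3(BJ)/def2-SVP in the gas phase that comes to -29.8 kcal/mol. Next stands a reaction energy in electronic energy between the separate, relaxed molecules of the two sides at ωB97M-V/def2-TZVP//B3LYP-D3(BJ)/def2-SVP in the gas phase that comes to -32.3 kcal/mol. The remaining single point brings a reaction energy in electronic energy between the separate, relaxed molecules of the two sides at ωB97X-D/def2-TZVP//B3LYP-D3(BJ)/def2-SVP in the gas phase that comes to -27.8 kcal/mol.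

That leaves the distance between each barrier and the one at the level of the geometries. In electronic energy in the gas phase, the change from B3LYP-D3(BJ)/def2-SVP to B3LYP/6-31G(d)//B3LYP-D3(BJ)/def2-SVP raises the barrier, counted from the separated molecules, by 11.5 kcal/mol. For the next single point, in electronic energy in the gas phase, the change from B3LYP-D3(BJ)/def2-SVP to ωB97M-V/def2-TZVP//B3LYP-D3(BJ)/def2-SVP raises the barrier, counted from the separated molecules, by 12.3 kcal/mol. For the remaining one, in electronic energy in the gas phase, the change from B3LYP-D3(BJ)/def2-SVP to ωB97X-D/def2-TZVP//B3LYP-D3(BJ)/def2-SVP raises the barrier, counted from the separated molecules, by 15.5 kcal/mol.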